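The exam question asks which bonds change in `CC(C)O[C@@H:8]1[CH2:9][CH:1]=[N:3]1>>CC(C)O/[CH:8]=[N:3]/[CH:1]=[CH2:9]`, what barrier this step has, and what margin to keep on a further reaction of its class.

The isopropoxy group sits on C8 through its oxygen atom, and it is the one substituent on the ring. C8 also bears one hydrogen and is a stereocentre as drawn. Its two ring neighbours are N3 and C9. C9 is a methylene carbon with two hydrogens, and its other ring neighbour is C1. C1 bears one hydrogen and carries the double bond to N3, and N3 bears no hydrogen. These four atoms make up a four-membered ring, and the ring holds one double bond.

As drawn, from left to right, this step is a four-electron ring opening of a 1-azetine.

All four ring bonds change, so every ring atom is involved. One bond breaks, and that is C9-C8, the single bond between the methylene carbon and the carbon that bears the oxygen. The other three atom pairs stay bonded and change their order. C9-C1 rises to a double bond. N3-C8 rises to a double bond. C1-N3 drops to a single bond. Reactant and product are isomers: no atom enters or leaves, each hydrogen stays on its carbon, and the isopropoxy group stays on C8.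

The product is an open chain with no ring. Its two new double bonds flank N3, which bears no hydrogen and has two carbon neighbours. C9 is now a terminal methylene end, and C8 is no longer a stereocentre.

B3LYP-D3(BJ)/def2-SVP for energies, geometries and harmonic frequencies alike, an ideal gas at 298.15 K and 1 atm; in this class one molecule passes through the saddle point, and barriers count from the reactant at its lowest located minimum. Added here are the changes in zero-point energy and thermal enthalpy and the entropy term, which is minus the temperature times the change in entropy. The barrier goes from 20.6 kcal/mol in electronic energy to 19.6 kcal/mol in free energy: by -1.0 kcal/mol. In the 329 reactions counted for this class the median correction is -1.6 kcal/mol, four in five from -2.4 kcal/mol to -1.1 kcal/mol; here it lies over that range. What to try on a further reaction of the class: take off 1.6 kcal/mol, allow a margin of 0.8 kcal/mol; at least four cases in five stayed inside that. What the median correction gives here, 19.0 kcal/mol, misses the computed 19.6 kcal/mol by 0.6 kcal/mol: inside the margin; the margin is the longer of that range's two sides from the median, so a reaction beyond the end nearer the median can still lie inside it.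

How often such an estimate holds was counted on some computed cases of the class; for further cases it may hold less often.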